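Two bonds have to be made and none has to be broken in `C[N-:8][N+:6]#[C:1]C(F)(F)F.COC[C:5]#[CH:2]>>COC[c:5]1[c:1](C(F)(F)F)[n:6][n:8](C)[cH:2]1`: C1-C5 and N8-C2 are the new ones.

The step drawn here, read from left to right, is a 1,3-dipolar cycloaddition of a nitrile imine to an alkyne.

What is the nitrile imine as drawn? It is an open chain of three reacting atoms, C1, N6 and N8. C1 carries a trifluoromethyl group and is joined to N6 by a triple bond. N6 bears a formal positive charge and is joined by a single bond to N8. N8 bears a formal negative charge and carries a methyl group.

What is the alkyne as drawn? C5 and C2 are joined by a triple bond at the end of a short chain. C2 is the terminal carbon and carries one hydrogen. C5 carries a methoxymethyl group, a methylene unit whose oxygen bears a methyl group.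

Which ends meet? C1 and N8 are the two ends of the three-atom chain, and C5 and C2 are the two carbons of the triple bond. C1 pairs with C5, which joins the carbon bearing the trifluoromethyl group to the carbon bearing the methoxymethyl group. N8 pairs with C2, which joins the nitrogen bearing the methyl group to the carbon bearing the hydrogen. At the saddle point the reacting atoms form a ring of five atoms.

What is new in the product? It is a neutral ring of five atoms with two adjacent nitrogens, closed by C1-C5 and N8-C2. The triple bonds C1-N6 and C5-C2 of the reactants are now bonds of that ring, each drawn as a double bond when the ring is written with localised bonds.

In this class two molecules meet at the saddle point; level, geometries and harmonic frequencies: B3LYP-D3(BJ)/def2-SVP; ideal gases, 298.15 K, 1 atm each; barriers count from the separated molecules.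

The Gibbs free energy of activation is the electronic barrier plus the changes in zero-point energy and thermal enthalpy, plus the entropy term, which is minus the temperature times the change in entropy.

This reaction's barrier: 2.4 kcal/mol in electronic energy, 16.2 kcal/mol in free energy; the correction is +13.8 kcal/mol.

By itself the entropy term is +13.4 kcal/mol: two molecules that moved freely are one unit at the saddle point, and that motion is now vibration.

108 reactions of the class are counted: their median correction is +12.3 kcal/mol, and four of five run from +11.3 kcal/mol to +13.9 kcal/mol; here it lies inside that range.

What to try on a further reaction of the class: add 12.3 kcal/mol, allow a margin of 1.6 kcal/mol; at least four cases in five stayed inside that.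

Here: 14.7 kcal/mol by the sum, 16.2 kcal/mol by the calculation: 1.5 kcal/mol apart, inside the margin.

How often such an estimate holds was counted on some computed cases of the class; for further cases it may hold less often.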